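The ethyl member: `CC[N:6]1[CH2:9][CH2:2][C:5]1=O>>CC[N:6]=[C:5]=O.[CH2:9]=[CH2:2]`. The 4-nitrophenyl member: `O=[N+]([O-])c1ccc([N:6]2[C:5](=O)[CH2:2][CH2:9]2)cc1>>O=[N+]([O-])c1ccc([N:6]=[C:5]=O)cc1.[CH2:2]=[CH2:9]`. As drawn, from left to right, either reaction is a [2+2] cycloreversion of a beta-lactam to an alkene and an isocyanate.

Both reactants contain the same four-membered ring, and the changes within it are the same in both members. Going round the ring, the nitrogen N6 is bonded to the methylene carbon C9, C9 to the methylene carbon C2, C2 to the carbonyl carbon C5, and C5 back to N6. Two ring bonds break, C2-C5 and C9-N6, and these two share no atom. The bond C2-C9 rises to a double bond, as does N6-C5, while the oxygen stays bonded to C5. The products are ethene, from C2 and C9, and an isocyanate, which holds N6, C5 and the oxygen in a chain.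

The one group changed is the substituent on N6, which stays bonded to N6 in the isocyanate. It therefore sits directly on an atom that loses a bond. In the ethyl member, a methylene carbon is bonded to N6 and a methyl carbon lies one atom beyond it. In the 4-nitrophenyl member, a benzene ring carbon is bonded to N6, and the nitro group stands para to that carbon.

Both kinds of energy rest on the geometries computed at B3LYP-D3(BJ)/def2-SVP, and the harmonic frequencies are computed there too; two barriers that lie 1.0 kcal/mol or less apart count as too close to call; both members' barriers are counted from the reactant at its lowest located minimum; the barriers are given at B3LYP-D3(BJ)/def2-SVP, in the gas phase, all of them; the free energies are for 298.15 K, each molecule taken as an ideal gas at 1 atm.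

The ethyl member comes to a barrier of 58.6 kcal/mol in electronic energy, the 4-nitrophenyl member to one of 57.8 kcal/mol, a gap of 0.8 kcal/mol: too close to call.

The ethyl member's barrier stands at 54.6 kcal/mol and the 4-nitrophenyl member's at 53.3 kcal/mol in free energy, a gap of 1.3 kcal/mol with the 4-nitrophenyl member as the lower.

With the change of the kind of energy the ethyl member's barrier moves by -4.0 kcal/mol and the 4-nitrophenyl member's by -4.5 kcal/mol: the gap (the 4-nitrophenyl member's barrier less the ethyl member's) goes from -0.8 kcal/mol to -1.3 kcal/mol and so moves by 0.5 kcal/mol.

Over 41 counted pairs, made of 32 reactions of this class, by size, the median move is 4.2 kcal/mol for a barrier and 0.6 kcal/mol for a gap, and eight gaps of ten move by 1.0 kcal/mol or less; of the 12 pairs with a called gap in electronic energy the order is the same in free energy for 8, the other way round for none and too close to call for 4; this pair is one of those counted.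

If a further pair of this class is in question, the gap in free energy is usually found within 1.0 kcal/mol of the gap in electronic energy; the barriers themselves move at least twice as far: 4.2 kcal/mol in the median against 0.6 kcal/mol; these numbers leave aside how near the harmonic treatment comes to the truth.

This pair's gap moves by 0.5 kcal/mol, within the allowance of 1.0 kcal/mol; the order of the two is too close to call in electronic energy and called in free energy, with the 4-nitrophenyl member the lower.

How often such an estimate holds was counted on some computed cases of the class; for further cases it may hold less often.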